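How far along its path does the saddle point of this step lie, how does that go with the reaction energy, and does the step go with its class?

In `N#C[C:1]#[N+:3][O-:4].COC(=O)[C:7](Cl)=[CH2:5]>>COC(=O)[C@@:7]1(Cl)[C:1](C#N)=[N:3][O:4][CH2:5]1`, as drawn, a cyano group sits on C1 and is the only substituent of that carbon, which is joined by a triple bond to N3. N3 carries the formal positive charge, and O4, bonded to N3 and to nothing else, carries the formal negative charge. On the other partner, C7 bears two groups: a chlorine atom and a methyl ester group, whose carbonyl carbon is attached directly to C7. C5, the other alkene carbon, is a methylene end with two hydrogens and no further group, and it stands next to the substituted carbon C7 through the double bond C7-C5.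

As drawn, from left to right, this step is a 1,3-dipolar cycloaddition of a nitrile oxide to an alkene.

Two bonds form, and each joins one partner to the other. The new bond C1-C7 links the carbon that carries the cyano group to the carbon that carries the chlorine atom and the ester group. The new bond O4-C5 links the oxygen to the methylene end. C1-N3 drops to a double bond, and C7-C5 drops to a single bond. No pair of atoms linked in the reactants comes apart in the product.

The product `COC(=O)[C@:7]1(Cl)[CH2:5][O:4][N:3]=[C:1]1C#N` contains a ring of five atoms, running C7, C1, N3, O4, C5 and back to C7. In that ring C1 still bears its cyano group and has a double bond to N3. C5 is a ring methylene between C7 and O4. C7 is now a saturated ring carbon with four different neighbours: the chlorine atom, the ester carbon, C1 and C5. The product is drawn as one mirror form at that centre. The formal charges on N3 and O4 are gone, and the product is drawn neutral. The cyano group, the chlorine atom and the ester group come through the step as drawn, each on the carbon where it started.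

What remains to ask is how far the two forming bonds, C1-C7 and O4-C5, have come at the saddle point, on a path followed from there down to both ends.

Counted from the complex of the two partners, the energies are electronic, at B3LYP-D3(BJ)/def2-SVP in the gas phase; how far a bond has come is measured by the share made of its change in Wiberg bond order from end to end of the path. 17.5 kcal/mol up to the saddle point, -31.2 kcal/mol from end to end of the path. At the saddle point C1-C7 measures 2.23 Å (bond order 0.28) and O4-C5 measures 2.18 Å (bond order 0.28). 30%: so far, on the mean, the two forming bonds have come at the saddle point; over 1,461 steps of the class, computed alike, the median is 26%, and the middle eight tenths run from 21% to 31%: this step lies at the upper edge of that span, within a point of its end. Up to a reaction energy of -34.6 kcal/mol, their median, these steps make up the more downhill half, with saddle points at a median of 24%; the other half at 29%: in this class the bonds have come less far at the saddle points of the more downhill steps; this step is of the less downhill half. The 87 classes computed alike, cut in three by their median reaction energies: in the most downhill third (-107.9 kcal/mol to -31.5 kcal/mol) the classes' saddle points lie at a median of 27%, in the middle third at 39%, in the third at the uphill end (-9.5 kcal/mol to +39.7 kcal/mol) at 51%; this step's class, at -34.6 kcal/mol, is of the first third; for related steps textbooks know this direction, the more downhill the earlier the saddle point, as the Hammond postulate. In this step's class the bonds have come within 5 points of the class's median in eight of ten or more of the steps: so much to allow for on a next step of the class; less far the more downhill that next step is. For steps of this kind the more reliable ωB97M-V/def2-TZVP puts the reaction energy about 10 kcal/mol lower than B3LYP-D3(BJ)/def2-SVP does, which would make it about -41 kcal/mol for this step. At ωB97M-V/def2-TZVP the median reaction energy for this step's class would be about -45 kcal/mol in place of -34.6 kcal/mol.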